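Bonds made and broken in `O=[S:2]1(=O)[CH2:6][C:8](c2ccco2)=[CH:5][C@H:7]1c1ccccc1>>O=[S:2]=O.c1ccc(/[CH:7]=[CH:5]/[C:8](c2ccco2)=[CH2:6])cc1`: C6-S2 breaks, C7-S2 breaks, C6-C8 rises to a double bond, C5-C7 rises to a double bond, and C8-C5 drops to a single bond.

Reading the left side: S2 carries two oxygens and is part of a five-membered ring with C6, C8, C5 and C7. C6 is a methylene group, C5 carries one hydrogen, C8 bears the furyl group, and C7 bears the phenyl group and a hydrogen. C7 is also the stereocentre of the drawing. Both ring bonds to S2 are lost, so S2 leaves with its two oxygens as `O=S=O`. The four carbons stay connected as one chain, C6 to C8 to C5 to C7, and that chain is the diene `[CH2:6]=[C:8](/[CH:5]=[CH:7]/c1ccccc1)c1ccco1`. On the right, C7 is a stereocentre no longer, and the phenyl group and C8 are drawn trans across C5-C7.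

The step drawn here, read from left to right, is a cheletropic loss of sulfur dioxide from a 3-sulfolene to a diene.

The saddle point and the minima on both sides were optimised at B3LYP-D3(BJ)/def2-SVP, and every other level here is a single point on those geometries. Open points for my notes: how high is the barrier at the level of the optimisation? What does each other level give on those geometries? What happens to the energy between the two sides? And how large is each shift, and in which direction?

Unless something else is named, an energy here is an electronic energy at B3LYP-D3(BJ)/def2-SVP in the gas phase, and a barrier is counted from the reactant at its lowest located minimum.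

For the loss of sulfur dioxide, the calculation gives a barrier of 15.9 kcal/mol in electronic energy above the reactant at its lowest located minimum at B3LYP-D3(BJ)/def2-SVP in the gas phase. Swapping the basis set alone brings a barrier of 17.0 kcal/mol in electronic energy above the reactant at its lowest located minimum at B3LYP-D3(BJ)/6-31G(d)//B3LYP-D3(BJ)/def2-SVP in the gas phase. With a new functional and a new basis set in one go, the same geometries give a barrier of 25.8 kcal/mol in electronic energy above the reactant at its lowest located minimum at PBE0-D3(BJ)/def2-TZVP//B3LYP-D3(BJ)/def2-SVP in the gas phase. One more level on those geometries comes to a barrier of 24.6 kcal/mol in electronic energy above the reactant at its lowest located minimum at ωB97X-D/6-311+G(d,p)//B3LYP-D3(BJ)/def2-SVP in the gas phase.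

Now the two sides of the step, the reactant against the separated molecules, in the same order. The starting entry is a 9.0 kcal/mol reaction energy in electronic energy between the separate, relaxed molecules of the two sides at B3LYP-D3(BJ)/def2-SVP in the gas phase. Swapping the basis set alone gives an 11.7 kcal/mol reaction energy in electronic energy between the separate, relaxed molecules of the two sides at B3LYP-D3(BJ)/6-31G(d)//B3LYP-D3(BJ)/def2-SVP in the gas phase. The next level on those geometries returns a 24.3 kcal/mol reaction energy in electronic energy between the separate, relaxed molecules of the two sides at PBE0-D3(BJ)/def2-TZVP//B3LYP-D3(BJ)/def2-SVP in the gas phase. The remaining one comes to a 13.1 kcal/mol reaction energy in electronic energy between the separate, relaxed molecules of the two sides at ωB97X-D/6-311+G(d,p)//B3LYP-D3(BJ)/def2-SVP in the gas phase.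

That leaves the shifts of the barrier against the level of the optimisation, same order again. With the basis set as the one change, going from B3LYP-D3(BJ)/def2-SVP to B3LYP-D3(BJ)/6-31G(d)//B3LYP-D3(BJ)/def2-SVP, in electronic energy in the gas phase, raises the barrier, counted from the reactant at its lowest located minimum, by 1.1 kcal/mol. With functional and basis set both changed, going from B3LYP-D3(BJ)/def2-SVP to PBE0-D3(BJ)/def2-TZVP//B3LYP-D3(BJ)/def2-SVP, in electronic energy in the gas phase, raises the barrier, counted from the reactant at its lowest located minimum, by 9.9 kcal/mol. Changing both once again, going from B3LYP-D3(BJ)/def2-SVP to ωB97X-D/6-311+G(d,p)//B3LYP-D3(BJ)/def2-SVP, in electronic energy in the gas phase, raises the barrier, counted from the reactant at its lowest located minimum, by 8.7 kcal/mol.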